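Which bonds have to be made in `Fc1cc(F)cc([C:3]([CH:8]=[C:9]=[O:1])=[O:6])c1.C[C:2]#[CH:4]>>C[c:2]1[c:9](=[O:1])[cH:8][c:3](-c2cc(F)cc(F)c2)[o:6][cH:4]1`? Two: O6-C4 and C9-C2. The step drawn here, read from left to right, is a [4+2] cycloaddition of an alpha-oxoketene with an alkyne to a 4H-pyran-4-one. And which have to be broken? None outright: as drawn, every other change is a change of bond order.

Start with the left-hand molecule. C3 carries O6 as a ketone oxygen, C8 carries one hydrogen and is double-bonded to C9, and C9 is double-bonded to O1; C8, C9 and O1 make up the ketene unit. C3 also bears a phenyl ring with two fluorine atoms, each meta to the ring carbon joined to C3. The right-hand molecule is propyne: C2 bears the methyl group, C4 bears a hydrogen, and the two share the triple bond.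

What happens to the bonds already there? O6-C3 drops to a single bond, and so does C8-C9. C3-C8 rises to a double bond. C4-C2 drops to a double bond. Between O1 and C9 the drawn structures show a double bond on both sides of the arrow.

Which end of propyne goes where? O6 takes C4, the carbon with the hydrogen, and C9 takes C2, the carbon with the methyl group.

What is new in the product is a six-membered ring of O6, C3, C8, C9, C2 and C4: four ring atoms come from the left-hand molecule and two from propyne. O6 is now the ring oxygen, and C9 is the ring ketone carbon, flanked by C8 and C2.

Gas phase, electronic energies, barriers from the separated molecules; the geometries come from B3LYP-D3(BJ)/def2-SVP. This step's barrier reads 25.2 kcal/mol at M06-2X/def2-TZVP and 24.3 kcal/mol at ωB97M-V/def2-TZVP, a move by -0.9 kcal/mol. Over 127 steps of the class, computed alike, that change has a median of -1.0 kcal/mol; its middle eight tenths run from -1.6 kcal/mol to -0.3 kcal/mol: this step lies inside that span. Add the class's median to a barrier at M06-2X/def2-TZVP: in eight of ten or more of these steps the sum lay within 0.7 kcal/mol of the barrier at ωB97M-V/def2-TZVP; on a next step of the class allow for as much. For this step the sum is 24.2 kcal/mol and the barrier at ωB97M-V/def2-TZVP 24.3 kcal/mol: 0.1 kcal/mol apart, within the allowance; without the median added the miss is 0.9 kcal/mol; this step is itself among the 127 steps counted.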